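Question: in the step `O=[C:1]=[N:4][CH:3](O)O>>O=[CH:1][N:4]=[C:3](O)O`, which bonds change, what does the saddle point look like, and how high is the barrier?

Read the structures as drawn. In the reactant `O=[C:1]=[N:4][CH:3](O)O`, C3 carries two hydroxyl groups, the hydrogen H3 and the nitrogen N4. N4 is doubly bonded to C1, and C1 is doubly bonded to an oxygen atom, so C1 is the middle carbon of an isocyanate group. In the product `O=[CH:1][N:4]=[C:3](O)O`, the former H3 sits on C1, which is now a formyl carbon. C1-H3 forms and C3-H3 breaks. C3-N4 rises to a double bond, and N4-C1 drops to a single bond. The reacting atoms C1, N4, C3 and H3 form a ring of four atoms at the transition state, with H3 between the two carbons.

The forecaster reasoned that a hydrogen shift through so small a ring should be costly. It thought that the two hydroxyl groups would let H3 depart from C3 with hydride-like character, and that C1 would accept it readily. The forecaster judged the product to be the more stable side, and it expected this to pull the barrier down. For the geometry it expected H3 to sit roughly between the two carbons. The forecaster argued that C1 could begin to bind H3 only once H3 had clearly left C3, so it expected C3-H3 to be further along in bond order than C1-H3.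

The RGD1 data set gives the saddle point and the energies: electronic energies at B3LYP-D3/TZVP in the gas phase, each side as the set optimised it. Ours, on the set's geometries, are the bond orders (Wiberg, IAO basis) and the IAO charges, at B3LYP-D3(BJ)/def2-SVP. The set assigned the saddle point to this reaction with a trained classifier, and it reports no path followed from it at a DFT level.

The optimised saddle point has C1-H3 at 1.43 Å and C3-H3 at 1.53 Å at the transition state. For the forming bond, the forecast of 1.38 Å for C1-H3 came out 0.05 Å too short, which counts as a hit. The forecast of 1.36 Å for C3-H3 came out 0.17 Å too short. How far has each bond come? In bond order, C1-H3 stands at 46% of its change in bond order, and C3-H3 stands at 63% of its change in bond order. Concerning the two changing bonds, the blind forecast that C3-H3 would be further along than C1-H3 at the transition state has the numbers leaning in its favour: they put C3-H3 ahead, though not by enough on every measure for a firm call. As to where the saddle point stands between the two sides, this is a central transition state.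

Now the energies. The calculation finds a barrier of 56.4 kcal/mol above the reactant. On that height, the blind forecast of 36.0 kcal/mol for the barrier came out 20.4 kcal/mol too low. The comparison of the two sides comes out as a reaction energy of 9.9 kcal/mol. At this level the step is uphill, so the guess that the product would be the more stable side did not hold. The way back has a reverse barrier of 46.6 kcal/mol above the product.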